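`COC(=O)C[N+:3](=[CH2:2])[O-:1].Fc1ccccc1[C:6]#[CH:4]`

I begin with a ring of five atoms: O1, N3, C2, C4 and C6. The step as drawn is `COC(=O)C[N+:3](=[CH2:2])[O-:1].Fc1ccccc1[C:6]#[CH:4]>>COC(=O)C[N:3]1[CH2:2][CH:4]=[C:6](c2ccccc2F)[O:1]1`. As drawn, from left to right, this step is a 1,3-dipolar cycloaddition of a nitrone to an alkyne.

Now I read the atoms. N3 carries O1 and the methylene end C2. It also carries a chain that ends in the ester group. C4 is the terminal alkyne carbon. C6 carries the fluorinated benzene ring. Two bonds form: C2-C4 and O1-C6. C2 joins C4, O1 joins C6, and the ring closes through N3. C2-N3 drops to a single bond. C4-C6 is drawn triple on the left and double on the right.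

That settles the bonds. I have three questions left. How high is the saddle point? From which starting point do I count it? What does one fixed set of structures give when I swap the method?

I fix my convention now: the level is ωB97M-V/def2-TZVP//B3LYP-D3(BJ)/def2-SVP in the gas phase, the energies are given in electronic energy and a barrier is counted from the separated molecules, unless something else is named. Here the climb is a barrier of 8.9 kcal/mol above the separated molecules, in electronic energy at ωB97M-V/def2-TZVP//B3LYP-D3(BJ)/def2-SVP in the gas phase.

The two partners also form a complex, and that minimum is a second zero. From it, the calculation gives a barrier of 16.0 kcal/mol above the complex of the two partners, in electronic energy at ωB97M-V/def2-TZVP//B3LYP-D3(BJ)/def2-SVP in the gas phase.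

How far apart do the two zeros lie at the level of the geometry? Counted from the complex of the two partners the barrier in electronic energy at B3LYP-D3(BJ)/def2-SVP in the gas phase is 10.7 kcal/mol higher than counted from the separated molecules. The depth of the complex is no sharp number here: in a double-zeta basis close partners borrow each other's basis functions, and that lowers both the complex and the transition state by a few kcal/mol against the separated molecules.

Now I keep the geometries and swap the method. One set of structures, the saddle point and the minima on both sides as optimised at B3LYP-D3(BJ)/def2-SVP, gives a barrier in electronic energy above the separated molecules in the gas phase of 2.5 kcal/mol at B3LYP-D3(BJ)/def2-SVP, 8.4 kcal/mol at B3LYP-D3(BJ)/def2-TZVP, 4.8 kcal/mol at M06-2X/6-31G(d), 6.1 kcal/mol at ωB97X-D/def2-SVP and 8.9 kcal/mol at ωB97M-V/def2-TZVP.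

I take each shift against the geometry's own level in turn. From B3LYP-D3(BJ)/def2-SVP to B3LYP-D3(BJ)/def2-TZVP//B3LYP-D3(BJ)/def2-SVP the barrier, counted from the separated molecules, rises by 5.9 kcal/mol; both barriers are in electronic energy in the gas phase. Next, from B3LYP-D3(BJ)/def2-SVP to M06-2X/6-31G(d)//B3LYP-D3(BJ)/def2-SVP the barrier, counted from the separated molecules, rises by 2.3 kcal/mol; both barriers are in electronic energy in the gas phase. Last, from B3LYP-D3(BJ)/def2-SVP to ωB97X-D/def2-SVP//B3LYP-D3(BJ)/def2-SVP the barrier, counted from the separated molecules, rises by 3.6 kcal/mol; both barriers are in electronic energy in the gas phase.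

Where does the step lead? The drawn product is `COC(=O)C[N:3]1[CH2:2][CH:4]=[C:6](c2ccccc2F)[O:1]1`, with N3, C2, C4, C6 and O1 in one ring of five atoms.

The step has a reaction energy of -46.4 kcal/mol between the minima at the two ends of the path, in electronic energy at B3LYP-D3(BJ)/def2-SVP in the gas phase. The same step has a reaction energy of -49.2 kcal/mol between the minima at the two ends of the path, in electronic energy at ωB97M-V/def2-TZVP//B3LYP-D3(BJ)/def2-SVP in the gas phase.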